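What do you mean by the barrier of this step, when one saddle point seems to carry several numbers?

Let us start with the drawing: `CC(C)[C:9](C)=[C:7]=O.CC[CH:8]=[O:6]>>CC[C@@H:8]1[C@:9](C)(C(C)C)[C:7](=O)[O:6]1`. C9 carries a methyl and an isopropyl group and is doubly bonded to C7, which holds its own oxygen. C8 is the aldehyde carbon; it carries an ethyl group and a hydrogen and is doubly bonded to O6. Two bonds form, C9-C8 and C7-O6. C9-C7 drops to a single bond, and C8-O6 drops to a single bond. The product holds a four-membered ring.

From these structures alone, one would expect the groups on C9 and C8 to push the barrier up a little. The forecaster reasoned that the aldehyde lacked any activating group to help. For the whole reaction, the forecaster judged the exchange of pi bonds for new single bonds to be favourable. The ring and the groups around it should eat into that gain, and that should leave a moderately exothermic reaction.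

Now we can put numbers to your question. Keep one convention in mind: barriers are counted from the separated molecules; unless something else is named they are given in electronic energy, in the gas phase, at ωB97M-V/def2-TZVP//B3LYP-D3(BJ)/def2-SVP. For this step the calculation gives a barrier of 27.6 kcal/mol in electronic energy above the separated molecules at ωB97M-V/def2-TZVP//B3LYP-D3(BJ)/def2-SVP in the gas phase. On the height of the saddle point, the blind forecast of 29.0 kcal/mol for the barrier in electronic energy above the separated molecules at ωB97M-V/def2-TZVP//B3LYP-D3(BJ)/def2-SVP in the gas phase came out 1.4 kcal/mol too high, which counts as a hit. For the two ends of the step, the calculation reports a reaction energy in electronic energy between the separate, relaxed molecules of the two sides at ωB97M-V/def2-TZVP//B3LYP-D3(BJ)/def2-SVP in the gas phase that comes to -34.4 kcal/mol. The blind forecast of -17.0 kcal/mol for the reaction energy in electronic energy between the separate, relaxed molecules of the two sides at ωB97M-V/def2-TZVP//B3LYP-D3(BJ)/def2-SVP in the gas phase came out 17.4 kcal/mol too high.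

Back to the one saddle point, seen through several kinds of energy. Next in line stands a barrier of 28.8 kcal/mol in electronic energy with zero-point energy above the separated molecules at ωB97M-V/def2-TZVP//B3LYP-D3(BJ)/def2-SVP in the gas phase. Going from electronic energy to electronic energy with zero-point energy at B3LYP-D3(BJ)/def2-SVP in the gas phase raises the barrier, counted from the separated molecules, by 1.3 kcal/mol. After it comes a barrier of 28.2 kcal/mol in enthalpy above the separated molecules at ωB97M-V/def2-TZVP//B3LYP-D3(BJ)/def2-SVP in the gas phase. Going from electronic energy to enthalpy at B3LYP-D3(BJ)/def2-SVP in the gas phase moves the barrier, counted from the separated molecules, by 0.6 kcal/mol, which counts as about the same. Then comes a barrier of 41.7 kcal/mol in free energy (harmonic, 1 atm) above the separated molecules at ωB97M-V/def2-TZVP//B3LYP-D3(BJ)/def2-SVP in the gas phase, and the treatment of low modes brings a barrier of 42.2 kcal/mol in free energy (low modes after Grimme, 1 atm) above the separated molecules at ωB97M-V/def2-TZVP//B3LYP-D3(BJ)/def2-SVP in the gas phase.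

The standard state of a free energy is the reference concentration at which each dissolved species is taken to stand. At the molar standard state the two treatments give a barrier of 39.8 kcal/mol in free energy (harmonic, 1 M) above the separated molecules at ωB97M-V/def2-TZVP//B3LYP-D3(BJ)/def2-SVP in the gas phase and a barrier of 40.3 kcal/mol in free energy (low modes after Grimme, 1 M) above the separated molecules at ωB97M-V/def2-TZVP//B3LYP-D3(BJ)/def2-SVP in the gas phase. Going from electronic energy to free energy (low modes after Grimme, 1 M) at B3LYP-D3(BJ)/def2-SVP in the gas phase raises the barrier, counted from the separated molecules, by 12.7 kcal/mol.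

Last, hold the geometries still and change the method. With the saddle point and the minima on both sides kept as optimised at B3LYP-D3(BJ)/def2-SVP, the barrier in electronic energy above the separated molecules in the gas phase comes to 23.4 kcal/mol at B3LYP-D3(BJ)/def2-SVP, 29.4 kcal/mol at B3LYP/6-31G(d), 28.9 kcal/mol at M06-2X/def2-TZVP, 26.7 kcal/mol at ωB97X-D/def2-SVP and 27.6 kcal/mol at ωB97M-V/def2-TZVP. Set against the geometry's own level, going from B3LYP-D3(BJ)/def2-SVP to B3LYP/6-31G(d)//B3LYP-D3(BJ)/def2-SVP, in electronic energy in the gas phase, raises the barrier, counted from the separated molecules, by 6.0 kcal/mol. Likewise, going from B3LYP-D3(BJ)/def2-SVP to M06-2X/def2-TZVP//B3LYP-D3(BJ)/def2-SVP, in electronic energy in the gas phase, raises the barrier, counted from the separated molecules, by 5.5 kcal/mol. In the same way, going from B3LYP-D3(BJ)/def2-SVP to ωB97X-D/def2-SVP//B3LYP-D3(BJ)/def2-SVP, in electronic energy in the gas phase, raises the barrier, counted from the separated molecules, by 3.2 kcal/mol.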